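The forecaster could see the structures, the bonds that change, the level and the medium of the calculation; it could see none of the calculation's numbers. The reaction as drawn is `CO[C@H:2]1[CH:4]=[C:8](Br)[C:9]1=O>>CO/[CH:2]=[CH:4]/[C:8](Br)=[C:9]=O`. The step drawn here, read from left to right, is an electrocyclic ring opening of a cyclobutenone to a vinylketene. The reactant is drawn with a four-membered ring. Its carbon C2 bears the methoxy group and a hydrogen, C4 bears a hydrogen, C8 bears the bromine, and C9 carries the carbonyl oxygen. A double bond joins C4 and C8. Across the step C9-C2 breaks, and no bond forms between atoms that were apart. C4-C2 rises to a double bond, C8-C4 drops to a single bond, and C9-C8 rises to a double bond. The product is an open chain: the methoxy group on C2, then C4, then C8 with the bromine, then C9 with its oxygen.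

The forecaster reasoned that the carbonyl at C9 would weaken the ring bond through its electron demand. It pictured a conrotatory twist at the transition state, with C2 turning its methoxy group outward. The forecaster argued that this strong donor would mix its lone pair with the developing system, and that this mixing would reduce the barrier. The bromine on C8 was thought to have slight effect on the barrier. The forecaster judged the barrier from the parent cyclobutenone opening, with a deduction credited to the methoxy group. The forecaster expected the step to be mildly downhill or close to thermoneutral, since the product would be an electron-poor ketene. The forecaster concluded that the transition state would therefore be central. Its pi bonds would still be reorganising while C9-C2 stretched. The forecaster inferred from that central position how long C9-C2 would be at the transition state.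

The calculation now takes up these points in turn. Energies are given in electronic energy at ωB97X-D/def2-TZVP//B3LYP-D3(BJ)/def2-SVP in the gas phase, unless something else is named, and a barrier is counted from the reactant at its lowest located minimum. The path has a single stage. Over this path the climb comes to a barrier of 25.7 kcal/mol in electronic energy above the reactant at its lowest located minimum at ωB97X-D/def2-TZVP//B3LYP-D3(BJ)/def2-SVP in the gas phase. The blind forecast of 26.0 kcal/mol for the barrier in electronic energy above the reactant at its lowest located minimum at ωB97X-D/def2-TZVP//B3LYP-D3(BJ)/def2-SVP in the gas phase lies 0.3 kcal/mol over the calculated value and counts as a hit. For the step as a whole the calculation has a reaction energy of -0.5 kcal/mol in electronic energy between the separate, relaxed molecules of the two sides at ωB97X-D/def2-TZVP//B3LYP-D3(BJ)/def2-SVP in the gas phase. By bond order is meant the Wiberg bond order in the IAO basis, by charge the IAO charge, at B3LYP-D3(BJ)/def2-SVP. In the optimised structures the opening bond spans a C9-C2 distance of 1.58 Å at the reactant end of the path, then a C9-C2 distance of 2.11 Å at the transition state. The forecast of 2.10 Å for C9-C2 is 0.01 Å shorter than the calculated value and counts as a hit. The partial charge amounts to 0.35 e on C9 at the reactant end of the path and 0.34 e on C9 at the transition state. The other end of the opening bond has 0.05 e on C2 at the reactant end of the path and 0.02 e on C2 at the transition state. How far has the reorganisation come at the saddle point? The opening bond shows a C9-C2 bond order of 0.39, and C9-C2 stands at 57% of its change in bond order. The other three bonds have a C9-C8 bond order of 1.30, a C4-C2 bond order of 1.26 and a C8-C4 bond order of 1.44. The blind forecast that the transition state would be central holds: this is a central transition state.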